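The reactant `C[C@@H:3]1[O:1][CH2:2][C@H:8](C)[O:6]1` is a five-membered ring with two oxygen atoms. C3 sits between O1 and O6 and carries a methyl group. C8 is bonded to O6, carries the other methyl group, and is joined to C2. C2 is a methylene carbon bonded to O1, and H2 is one of its hydrogens.

The products are `C[CH2:8][CH:2]=[O:1]` and `C[CH:3]=[O:6]`. To get there, O1-C3 breaks and C8-O6 breaks, which cuts the ring into two parts. C2-H2 breaks and C8-H2 forms, so the hydrogen moves from one carbon to its neighbour. C2-O1 rises to a double bond and C3-O6 rises to a double bond. The whole change is written `C[C@@H:3]1[O:1][CH2:2][C@H:8](C)[O:6]1>>C[CH2:8][CH:2]=[O:1].C[CH:3]=[O:6]`.

What would one expect from these structures alone? The forecaster reasoned that cleaving the bond between O1 and the carbon flanked by two oxygens would leave positive charge on C3. It thought that the remaining oxygen and the methyl group would support this charge, so that this cleavage should be the cheapest way to begin. The forecaster argued that O1 would then carry negative charge and would push H2 across to C8. It expected the hydrogen transfer to trail the ring opening, and it expected a path in two stages through one transition state. The forecaster judged that the barrier should be very high, since a neutral molecule would have to reorganise its electrons with no acid or base to help. It pictured a transition state about midway, where the hydrogen would be only partly transferred.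

Two conventions come before any number. For the energies, unless something else is named, an energy here is an electronic energy at B3LYP-D3(BJ)/def2-SVP in the gas phase, and a barrier is counted from the minimum at the reactant end of the path. For the bonds, bond orders are Wiberg bond orders in the IAO basis and charges are IAO charges.

Where do the four bonds stand at the start of the stretch? The two ring bonds to oxygen and the position of H2 between its two carbons are the things to look at: 1% into the stretch of the path in which the bonds change, the electronic energy at B3LYP-D3(BJ)/def2-SVP in the gas phase stands at 16.0 kcal/mol above the minimum at the reactant end of the path; C8-H2 is 2.18 Å long (bond order 0.00), C2-H2 is 1.11 Å long (0.93), O1-C3 is 1.58 Å long (0.84), C8-O6 is 1.60 Å long (0.85).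

Do the ring bonds go as a pair? In the calculation, along the path C8-O6 and O1-C3 change together. The same question can be put for the two bonds to H2, and here along the path C2-H2 and C8-H2 change together.

Which pair goes ahead of the other? On the sequence, the blind forecast that O1-C3 would change before C8-H2 along the path holds: along the path O1-C3 changes before C8-H2. About the number of stages: the forecast that the path would run in two stages does not hold: the path has a single stage.

Where on this stretch is the top of the climb? By the computed path, the transition state comes at 61% of the stretch of the path in which the bonds change. The blind forecast that the transition state would be central holds: judged by how far the bond changes have come, the transition state is central.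

How high is that top? The path itself shows a barrier in electronic energy above the minimum at the reactant end of the path at B3LYP-D3(BJ)/def2-SVP in the gas phase that comes to 66.5 kcal/mol. A second energy on the same geometry yields a barrier in electronic energy above the minimum at the reactant end of the path at ωB97M-V/def2-TZVP//B3LYP-D3(BJ)/def2-SVP in the gas phase that comes to 71.0 kcal/mol. As to the height, the blind forecast of 65.0 kcal/mol for the barrier in electronic energy above the minimum at the reactant end of the path at B3LYP-D3(BJ)/def2-SVP in the gas phase lies 1.5 kcal/mol under the calculated value and counts as a hit.

What remains to be done beyond the top? The place of H2 between C2 and C8 is what to look at next, along with the two ring bonds to oxygen: 74% into the stretch of the path in which the bonds change, the electronic energy at B3LYP-D3(BJ)/def2-SVP in the gas phase stands at 57.1 kcal/mol above the minimum at the reactant end of the path; C8-H2 is 1.33 Å long (bond order 0.58), C2-H2 is 1.43 Å long (0.28), O1-C3 is 2.13 Å long (0.17), C8-O6 is 2.20 Å long (0.09).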